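The forecaster thought this was one concerted fragmentation of a five-membered ring, with the cyclopropyl group shifting across as the ring came apart.

Drawing first, for later me: the reactant is `O=[c:8]1[o:1][n:9][c:6]([CH:4]2CC2)[o:2]1`. The ring runs C8, O1, N9, C6, O2 and back to C8. C8 carries the carbonyl oxygen outside the ring, and C6 carries the cyclopropyl group through C4. The products are carbon dioxide, `O=[C:8]=[O:1]`, and the isocyanate `[O:2]=[C:6]=[N:9][CH:4]1CC1`. Atom bookkeeping: C8 leaves with O1 and its carbonyl oxygen, while O2 and N9 stay on C6. The two ring oxygens, O1 and O2, end up in different molecules. N9 starts bonded to O1 and C6, and ends bonded to C4 and C6. The three-membered ring itself stays intact in the products. Three bonds break, N9-O1, C8-O2 and C4-C6, and one forms, C4-N9. C6-O2 and O1-C8 each rise to a double bond.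

Back to the reasoning. The forecaster reasoned that the nitrogen-oxygen bond was the weak link of the ring. It expected N9-O1 to be stretched clearly past a normal single bond at the transition state, yet still unsevered. The forecaster judged the cyclopropyl group an excellent migrating group. The forecaster argued that C4 would still be largely bonded to C6 at that point and would only be starting to reach N9, so C4-N9 should stay long. The forecaster reasoned that the barrier would come from a balance: relief of the weak bond and release of carbon dioxide would pull the reaction on, while two cleavages and a migration in one event should exact a real cost. It expected a central transition state, midway between reactant and products.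

Now the calculation. The optimised saddle point carries a single imaginary frequency of 426i cm-1. Start with the nitrogen-oxygen bond in the ring, where the computed structures have N9-O1 at 1.41 Å at the reactant end of the path and N9-O1 at 1.94 Å at the transition state. The forecast of 1.85 Å for N9-O1 was 0.09 Å too short, which counts as a hit. Then the bond that has to form, with C4-N9 at 1.41 Å at the product end of the path and C4-N9 at 2.16 Å at the transition state. The forecast of 2.15 Å for C4-N9 was 0.01 Å too short, which counts as a hit. The bond C4 has to give up stands with C4-C6 at 1.47 Å at the reactant end of the path and C4-C6 at 1.54 Å at the transition state. For the carbon-oxygen bond that frees carbon dioxide, the geometry has C8-O2 at 1.39 Å at the reactant end of the path and C8-O2 at 2.15 Å at the transition state.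

Some definitions for the rest of these notes. By bond order is meant the Wiberg bond order in the IAO basis, by charge the IAO charge, at B3LYP-D3(BJ)/def2-SVP. Looking at the motion, of the stretching of the four forming and breaking bonds in the imaginary mode, N9-O1 makes up 43%, and of the stretching of the four forming and breaking bonds in the imaginary mode, C4-N9 makes up 22%. Among the breaking bonds, the bond order of C4-C6 at the transition state, 0.84, is larger than that of N9-O1, 0.34, and the bond order of C8-O2 at the transition state, 0.19, is smaller than that of N9-O1, 0.34. Put as progress, N9-O1 stands at 66% of its change in bond order at the transition state, and C8-O2 stands at 81% of its change in bond order. For the migrating carbon's two bonds, C4-N9 stands at 15% of its change in bond order, and C4-C6 stands at 20% of its change in bond order. The four forming and breaking bonds have made 45% of their change in bond order on average, with a synchronicity of 0.59 at the transition state. The blind forecast that the transition state would be central holds: the saddle point is central.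

The oxygen bound for the isocyanate has O2 with a charge of -0.30 e at the reactant end of the path and O2 with a charge of -0.47 e at the transition state. The oxygen leaving with carbon dioxide has O1 with a charge of -0.21 e at the reactant end of the path and O1 with a charge of -0.30 e at the transition state.

Now the energies: barriers are counted from the minimum at the reactant end of the path; unless something else is named they are given in electronic energy, in the gas phase, at ωB97M-V/def2-TZVP//B3LYP-D3(BJ)/def2-SVP. In the calculation the whole step comes to a -37.7 kcal/mol reaction energy in electronic energy between the minima at the two ends of the path at ωB97M-V/def2-TZVP//B3LYP-D3(BJ)/def2-SVP in the gas phase. The climb comes out as a 44.2 kcal/mol barrier in electronic energy above the minimum at the reactant end of the path at ωB97M-V/def2-TZVP//B3LYP-D3(BJ)/def2-SVP in the gas phase. The blind forecast of 36.0 kcal/mol for the barrier in electronic energy above the minimum at the reactant end of the path at ωB97M-V/def2-TZVP//B3LYP-D3(BJ)/def2-SVP in the gas phase was 8.2 kcal/mol too low.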